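Question: on one set of optimised structures, what barrier and what reaction energy does each level of theory give for the step `CS(=O)(=O)[N:1]=[N+:3]=[N-:5].C[C:2]1=[CH:4]CCC1=O>>CS(=O)(=O)[N:1]1[N:3]=[N:5][C@@H:4]2CCC(=O)[C@:2]12C`?

Two new bonds have to be made: N1-C2, from the sulfonyl-bearing end of the azide to the methyl-bearing ring carbon, and N5-C4, from the far end of the azide to the ring carbon that carries hydrogen. No bond is drawn as breaking, yet C2-C4 drops to a single bond and N1-N3 drops to a single bond. The product holds a new five-membered ring of three nitrogens and two carbons, fused to the five-membered carbon ring, and the ketone is untouched. The sulfonyl group stays on N1 and the methyl group stays on C2.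

As drawn, from left to right, this step is a 1,3-dipolar cycloaddition of an azide to an alkene.

At the saddle point the reacting atoms N1, N3, N5, C4 and C2 form a ring of five atoms. The saddle point and the minima on both sides were optimised at B3LYP-D3(BJ)/def2-SVP in the gas phase, and each other level is a single point on those structures. Two questions are open. How high does the barrier stand at the level of the optimisation? What does each other level give on the same structures, and how far does that lie from the first value?

Unless the sentence names something else, read every energy as electronic energy at B3LYP-D3(BJ)/def2-SVP in the gas phase and every barrier as measured from the separated molecules. On that footing the calculation gives a 10.8 kcal/mol barrier in electronic energy above the separated molecules at B3LYP-D3(BJ)/def2-SVP in the gas phase. The step as a whole comes out with a reaction energy that comes to -21.9 kcal/mol in electronic energy between the separate, relaxed molecules of the two sides at B3LYP-D3(BJ)/def2-SVP in the gas phase.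

Now the other levels, one name after another. Start with the level whose name stands closest to the geometry's own. A single point there yields a 21.4 kcal/mol barrier in electronic energy above the separated molecules at B3LYP/6-31G(d)//B3LYP-D3(BJ)/def2-SVP in the gas phase. For the two sides of the step it has a reaction energy that comes to -10.6 kcal/mol in electronic energy between the separate, relaxed molecules of the two sides at B3LYP/6-31G(d)//B3LYP-D3(BJ)/def2-SVP in the gas phase. Here in electronic energy in the gas phase, the change from B3LYP-D3(BJ)/def2-SVP to B3LYP/6-31G(d)//B3LYP-D3(BJ)/def2-SVP raises the barrier, counted from the separated molecules, by 10.6 kcal/mol.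

Next come two levels that share one functional on two different basis sets. The basis set with a plus sign in its name goes first, with a 17.3 kcal/mol barrier in electronic energy above the separated molecules at ωB97X-D/6-311+G(d,p)//B3LYP-D3(BJ)/def2-SVP in the gas phase. The same single point holds a reaction energy that comes to -23.8 kcal/mol in electronic energy between the separate, relaxed molecules of the two sides at ωB97X-D/6-311+G(d,p)//B3LYP-D3(BJ)/def2-SVP in the gas phase. Here in electronic energy in the gas phase, the change from B3LYP-D3(BJ)/def2-SVP to ωB97X-D/6-311+G(d,p)//B3LYP-D3(BJ)/def2-SVP raises the barrier, counted from the separated molecules, by 6.5 kcal/mol. The second basis set brings a 22.8 kcal/mol barrier in electronic energy above the separated molecules at ωB97X-D/def2-TZVP//B3LYP-D3(BJ)/def2-SVP in the gas phase. Its two sides stand at a reaction energy that comes to -18.1 kcal/mol in electronic energy between the separate, relaxed molecules of the two sides at ωB97X-D/def2-TZVP//B3LYP-D3(BJ)/def2-SVP in the gas phase. Here in electronic energy in the gas phase, the change from B3LYP-D3(BJ)/def2-SVP to ωB97X-D/def2-TZVP//B3LYP-D3(BJ)/def2-SVP raises the barrier, counted from the separated molecules, by 12.0 kcal/mol.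

Two functionals are left, both on the basis set just used. The one whose name also begins with omega delivers a 20.3 kcal/mol barrier in electronic energy above the separated molecules at ωB97M-V/def2-TZVP//B3LYP-D3(BJ)/def2-SVP in the gas phase. Its two sides stand at a reaction energy that comes to -22.5 kcal/mol in electronic energy between the separate, relaxed molecules of the two sides at ωB97M-V/def2-TZVP//B3LYP-D3(BJ)/def2-SVP in the gas phase. Here in electronic energy in the gas phase, the change from B3LYP-D3(BJ)/def2-SVP to ωB97M-V/def2-TZVP//B3LYP-D3(BJ)/def2-SVP raises the barrier, counted from the separated molecules, by 9.5 kcal/mol. The final level offers a 23.4 kcal/mol barrier in electronic energy above the separated molecules at M06-2X/def2-TZVP//B3LYP-D3(BJ)/def2-SVP in the gas phase. Its two sides stand at a reaction energy that comes to -18.6 kcal/mol in electronic energy between the separate, relaxed molecules of the two sides at M06-2X/def2-TZVP//B3LYP-D3(BJ)/def2-SVP in the gas phase. Here in electronic energy in the gas phase, the change from B3LYP-D3(BJ)/def2-SVP to M06-2X/def2-TZVP//B3LYP-D3(BJ)/def2-SVP raises the barrier, counted from the separated molecules, by 12.6 kcal/mol.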